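The question is how high the barrier of the step `COC(=O)[C:1]#[N+:5][N-:9]C.CC(C)(C)[C:8]#[CH:7]>>COC(=O)[c:1]1[n:5][n:9](C)[c:8](C(C)(C)C)[cH:7]1` lies and how far its two new bonds have come at the transition state.

The forecaster reasoned that the five-membered ring of the product would make the step strongly exothermic; the transition state should therefore come early, with both forming bonds still long. As drawn, from left to right, this step is a 1,3-dipolar cycloaddition of a nitrile imine to an alkyne. Partner A is `C[N-:9][N+:5]#[C:1]C(=O)OC`, which bears C1, N5 and N9, and partner B is `[CH:7]#[C:8]C(C)(C)C`, which bears C7 and C8.

The drawn structures give the starting point. C1 carries the ester group and is triply bonded to N5. N5 bears the formal positive charge and is bonded to N9, and N9 carries the methyl group and the formal negative charge. In the alkyne, a triple bond joins C7 and C8; C7 bears the hydrogen and C8 bears the tert-butyl group. Two bonds form, C1-C7 and N9-C8. The product ring holds five atoms, in the sequence C1, N5, N9, C8, C7.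

The forecaster thought that the ester group on C1 would lower the frontier orbitals of the dipole and make C1 its more reactive end. It reasoned that C7 would be the better partner for C1, with the larger orbital coefficient and the open terminal position. The forecaster expected the N9-C8 contact to stay clearly the longer of the two at the saddle point. It assumed that the tert-butyl group on C8 would push against the methyl group on N9 and hold that contact back. The forecaster inferred a value for each contact from these arguments.

On the height of the barrier, a highly reactive dipole should lose little energy in bending toward the saddle point, and the barrier should be low. The forecaster judged that the ester group would help, while the tert-butyl group near the forming N9-C8 bond should add some cost. It concluded that a figure for the barrier should come from balancing these effects.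

The geometry comes next. The optimised saddle point has C1-C7 measuring 2.22 Å at the transition state, and the forecast of 2.20 Å for C1-C7 came out 0.02 Å too short, which counts as a hit. At the other end of the dipole the structure shows N9-C8 measuring 2.76 Å. The forecast of 2.50 Å for N9-C8 came out 0.26 Å too short. For scale, the calculation has C1-C7 measuring 1.42 Å at the product end of the path and N9-C8 measuring 1.38 Å.

Lengths alone leave open how much bonding exists at the saddle point. The bond orders are of Wiberg's kind, in the IAO basis and the charges are IAO charges, at B3LYP-D3(BJ)/def2-SVP. The two new contacts carry a C1-C7 bond order of 0.24 at the transition state and an N9-C8 bond order of 0.11. The bonds already present in the reactants show a C1-N5 bond order of 1.95, an N5-N9 bond order of 1.54 and a C7-C8 bond order of 2.65. On the way to the ring, C1-C7 has covered 18% of the way to its product bond order, and N9-C8 has covered 9% of the way to its product bond order. The two forming bonds have made 14% of their change in bond order on average. Between the partners, partner B has given up 0.05 e of charge at the transition state, and partner A has taken up 0.05 e of charge at the transition state. The path has a single stage. As to the place of the saddle point along the path, the blind forecast that the transition state would be early holds: the saddle point is early.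

The energies remain. Here the level is ωB97M-V/def2-TZVP//B3LYP-D3(BJ)/def2-SVP in the gas phase, energies are told in electronic energy and a barrier is measured from the separated molecules, save where something else is named. For the whole step the calculation gives a reaction energy of -113.5 kcal/mol in electronic energy between the separate, relaxed molecules of the two sides at ωB97M-V/def2-TZVP//B3LYP-D3(BJ)/def2-SVP in the gas phase. The frontier orbitals of the two partners come next: the gap from the HOMO of partner A to the LUMO of partner B at B3LYP-D3(BJ)/def2-SVP, 7.9 eV, is larger than the gap from the HOMO of partner B to the LUMO of partner A at B3LYP-D3(BJ)/def2-SVP, 6.0 eV. The cost of reaching the saddle point can be split between the partners, and the electronic distortion energy of partner B at B3LYP-D3(BJ)/def2-SVP in the gas phase, 4.2 kcal/mol, is smaller than that of partner A, 10.8 kcal/mol. The 10.8 kcal/mol of electronic energy to distort partner A, the 4.2 kcal/mol of electronic energy to distort partner B and the electronic interaction energy of -12.6 kcal/mol between them add up to the barrier of 2.4 kcal/mol in electronic energy above the separated molecules at B3LYP-D3(BJ)/def2-SVP in the gas phase. The height itself depends on the functional and the basis set. With the saddle point and the minima on both sides kept as optimised at B3LYP-D3(BJ)/def2-SVP, the barrier in electronic energy above the separated molecules in the gas phase comes to 2.4 kcal/mol at B3LYP-D3(BJ)/def2-SVP, 6.3 kcal/mol at B3LYP-D3(BJ)/def2-TZVP, 2.4 kcal/mol at PBE0-D3(BJ)/def2-SVP, 9.7 kcal/mol at ωB97X-D/def2-TZVP and 8.3 kcal/mol at ωB97M-V/def2-TZVP. The blind forecast of 12.0 kcal/mol for the barrier in electronic energy above the separated molecules at ωB97M-V/def2-TZVP//B3LYP-D3(BJ)/def2-SVP in the gas phase came out 3.7 kcal/mol too high.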